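Let us put the step on the board: `[H]/N=[C:9](\C/[N:2]=[C:1](/C)N)[NH:8]C>>[H]/N=[C:9]1\C[N:2]1[C@:1](C)(N)[NH:8]C`. Two bonds have to form, N8-C1 and C9-N2, and N8-C9 has to break, while C1-N2 drops to a single bond. Reading across the arrow, N8 with its methyl group moves from C9 to C1, and N2 stays on C1 and picks up C9. That closes a three-membered ring of N2, C9 and the methylene carbon between them. In the product C1 carries four single bonds: to its methyl group, its amino group, N8 and N2.

The saddle point and the minima on both sides were optimised at B3LYP-D3(BJ)/def2-SVP, and every other level we take up today is a single point on those geometries. At the saddle point the reacting atoms form a ring of four atoms: N8, C1, N2 and C9. How high does that saddle point stand above the reactant? What does the reaction energy come to? And how far do those two numbers differ from one level to the next?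

Unless something else is named, an energy here is an electronic energy at B3LYP-D3(BJ)/def2-SVP in the gas phase, and a barrier is counted from the minimum at the reactant end of the path. In the calculation the step has a 76.9 kcal/mol barrier in electronic energy above the minimum at the reactant end of the path at B3LYP-D3(BJ)/def2-SVP in the gas phase. Across the arrow we find a reaction energy in electronic energy between the minima at the two ends of the path at B3LYP-D3(BJ)/def2-SVP in the gas phase that comes to 37.9 kcal/mol.

Now for the first single point, which leaves out the dispersion term and keeps the basis set. Here the computed step has a 79.3 kcal/mol barrier in electronic energy above the minimum at the reactant end of the path at B3LYP/def2-SVP//B3LYP-D3(BJ)/def2-SVP in the gas phase. Its two ends are separated by a reaction energy in electronic energy between the minima at the two ends of the path at B3LYP/def2-SVP//B3LYP-D3(BJ)/def2-SVP in the gas phase that comes to 40.2 kcal/mol. At B3LYP-D3(BJ)/def2-SVP, in electronic energy, the D3(BJ) dispersion term lowers the barrier, counted from the minimum at the reactant end of the path, by 2.5 kcal/mol.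

What does the second single point give, with another functional and another basis set? The saddle point now stands at a 72.4 kcal/mol barrier in electronic energy above the minimum at the reactant end of the path at ωB97M-V/def2-TZVP//B3LYP-D3(BJ)/def2-SVP in the gas phase. The two ends of the step are separated by a reaction energy in electronic energy between the minima at the two ends of the path at ωB97M-V/def2-TZVP//B3LYP-D3(BJ)/def2-SVP in the gas phase that comes to 36.1 kcal/mol. Going from B3LYP-D3(BJ)/def2-SVP to ωB97M-V/def2-TZVP//B3LYP-D3(BJ)/def2-SVP, in electronic energy in the gas phase, lowers the barrier, counted from the minimum at the reactant end of the path, by 4.5 kcal/mol.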